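`CC[S:4]([CH2:3][CH3:2])=[N:7]S(=O)(=O)c1cccc(F)c1`

Sulfur S4 of the reactant carries two ethyl groups and a double bond to nitrogen N7, and N7 bears an arylsulfonyl group whose ring has a fluorine meta to the sulfonyl sulfur. One of the ethyl groups is the chain of C3 and C2: C3 is the methylene carbon bound to S4, and C2 is a methyl carbon with H2 among its three hydrogens. The step as drawn is `CC[S:4]([CH2:3][CH3:2])=[N:7]S(=O)(=O)c1cccc(F)c1>>[CH2:2]=[CH2:3].CC[S:4][NH:7]S(=O)(=O)c1cccc(F)c1`.

The step drawn here, read from left to right, is a syn elimination of a sulfilimine over five centres, the nitrogen taking the beta hydrogen, giving an alkene and a sulfenamide.

The left side holds one molecule, the sulfilimine `CC[S:4]([CH2:3][CH3:2])=[N:7]S(=O)(=O)c1cccc(F)c1`. The right side holds two: ethylene, `[CH2:2]=[CH2:3]`, built from C2 and C3, and the sulfenamide `CC[S:4][NH:7]S(=O)(=O)c1cccc(F)c1`, which contains S4, N7 and H2. The five centres are H2, C2, C3, S4 and N7, which lie in that sequence along a chain in the reactant. New on the product side is H2-N7, which joins the two ends of that chain and places a hydrogen on the sulfenamide nitrogen. Gone are H2-C2, which tied the hydrogen to the methyl carbon, and C3-S4, which tied the chain of C3 and C2 to sulfur. C2-C3, single in the reactant, rises to a double bond in ethylene. The sulfur-nitrogen bond is drawn double in the sulfilimine and single in the sulfenamide. Neither side is drawn with a formal charge.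

Everything here is at B3LYP-D3(BJ)/def2-SVP in the gas phase, the geometries and harmonic frequencies too; throughout this class one molecule becomes two; both reaction energies are taken between the separate, relaxed molecules of the two sides, the reactant side's energy being taken off the product side's; free energies are for ideal gases at 298.15 K, each species at 1 atm; the entropy term of a correction is minus that temperature times the change of entropy, so a loss of entropy gives it a plus sign. A correction of -13.6 kcal/mol leads from this step's reaction energy of 2.1 kcal/mol in electronic energy to -11.5 kcal/mol in free energy. By itself the entropy term is -11.5 kcal/mol: each of the two products has translation and rotation of its own, where the one reactant had a single share; the remaining -2.1 kcal/mol of the correction comes from zero-point energy and thermal enthalpy. Across all classes, over 8,900 computed steps in which one molecule becomes two (none larger than 27 non-hydrogen atoms), the median of the corrections is -15.2 kcal/mol and four in five fall between -17.1 kcal/mol and -13.4 kcal/mol; for a step whose class is not counted, that gives the rule by the count of molecules: electronic reaction energy less 15.2 kcal/mol, margin 1.9 kcal/mol. That margin comes from the steps counted, most of which lose a small molecule, and does not hold for every class: many steps that split a molecule take off about 18 kcal/mol. Counting this class alone, 95 steps give a median correction of -13.7 kcal/mol, four in five between -15.0 kcal/mol and -13.3 kcal/mol; this step lies inside that range. For a further step of the class: take 13.7 kcal/mol off its electronic reaction energy to obtain the one in free energy; margin 1.3 kcal/mol, and at least four in five of the counted corrections lie that near the median; what the margin covers is the correction's spread, not the error of a reaction energy. The rule by the count of molecules, worked on this step, gives -13.1 kcal/mol where the calculation has -11.5 kcal/mol: 1.6 kcal/mol apart, inside that rule's margin of 1.9 kcal/mol. With the class known, 2.1 kcal/mol less 13.7 kcal/mol comes to -11.6 kcal/mol, which leaves 0.1 kcal/mol to the computed -11.5 kcal/mol, inside the class's margin of 1.3 kcal/mol; of the two the class's rule lands nearer.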